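The bonds to be made and broken stand in the reaction `COC[CH:6]=[CH2:9].N#Cc1cccc([C:8](=[O:1])[O:4][OH:10])c1>>COC[C@@H:6]1[CH2:9][O:10]1.N#Cc1cccc([C:8]([OH:1])=[O:4])c1`: C9-O10, C6-O10 and H10-O1 form, while O10-H10 and O10-O4 break. O10 leaves the oxygen-oxygen chain of `N#Cc1cccc([C:8](=[O:1])[O:4][OH:10])c1` and joins both carbons of the double bond in `[CH2:9]=[CH:6]COC`, closing the three-membered ring of `COC[C@@H:6]1[CH2:9][O:10]1`. H10 passes from O10 to O1, and the acid `N#Cc1cccc([C:8](=[O:4])[OH:1])c1` remains. C9-C6 drops to a single bond, C8-O1 drops to a single bond, and O4-C8 rises to a double bond. The step drawn here, read from left to right, is an epoxidation of an alkene by a peracid (the Prilezhaev reaction).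

The saddle point of this step and the minima on both sides were optimised at B3LYP-D3(BJ)/def2-SVP in the gas phase, and every other level here is a single point on those geometries. Two questions are open. How high does this one saddle point lie at each level? And how far apart do the numbers for these structures stand from one level to the next? Barriers are counted from the separated molecules; unless something else is named they are given in electronic energy, in the gas phase, at B3LYP-D3(BJ)/def2-SVP.

The shifts come before the barriers themselves. Take first B3LYP-D3(BJ)/6-31G(d), which keeps the functional of the geometry's own level and exchanges its basis set. Set against B3LYP-D3(BJ)/def2-SVP, B3LYP-D3(BJ)/6-31G(d)//B3LYP-D3(BJ)/def2-SVP lowers the barrier, counted from the separated molecules, by 2.8 kcal/mol, both in electronic energy in the gas phase. Take next ωB97X-D/6-311+G(d,p), where functional and basis set are both exchanged. Set against B3LYP-D3(BJ)/def2-SVP, ωB97X-D/6-311+G(d,p)//B3LYP-D3(BJ)/def2-SVP raises the barrier, counted from the separated molecules, by 8.3 kcal/mol, both in electronic energy in the gas phase.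

What are the barriers behind those shifts? On the geometries optimised at B3LYP-D3(BJ)/def2-SVP, the saddle point's and those of the minima on both sides, the barrier in electronic energy above the separated molecules in the gas phase comes to 10.1 kcal/mol at B3LYP-D3(BJ)/def2-SVP, 7.3 kcal/mol at B3LYP-D3(BJ)/6-31G(d) and 18.4 kcal/mol at ωB97X-D/6-311+G(d,p).

There remains the energy between the two ends of the step, taken level by level in the same order. How far apart do the two sides lie? For the passage from `C=CCOC` and `N#Cc1cccc(C(=O)OO)c1` to `COC[C@@H]1CO1` and `N#Cc1cccc(C(=O)O)c1`, the geometry's own level gives a reaction energy of -49.8 kcal/mol in electronic energy between the separate, relaxed molecules of the two sides at B3LYP-D3(BJ)/def2-SVP in the gas phase. The first single point gives a reaction energy of -49.0 kcal/mol in electronic energy between the separate, relaxed molecules of the two sides at B3LYP-D3(BJ)/6-31G(d)//B3LYP-D3(BJ)/def2-SVP in the gas phase. The second brings a reaction energy of -54.2 kcal/mol in electronic energy between the separate, relaxed molecules of the two sides at ωB97X-D/6-311+G(d,p)//B3LYP-D3(BJ)/def2-SVP in the gas phase.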